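What could the forecaster see? The drawn structures, and no number from any calculation: `[CH2:9]([Br:3])CCC[N:4]([C@@H](C(=O)O)C)Cc1ccc2c(Nc3cccc(c3Cl)-c3cc4OCCOc4cc3)nsc2c1>>O1CCOc2c1cc(cc2)-c1cccc(c1Cl)Nc1c2ccc(C[N+:4]3(CCC[CH2:9]3)[C@@H](C(O)=O)C)cc2sn1.[Br-:3]`. As drawn, the step is a ring closure in which an amine expels bromide from its own chain. The reactant carries a chain of four carbons on N4, with Br3 on the last carbon of that chain, C9. The product holds a five-membered ring with a formal positive charge on its nitrogen, and bromide stands apart as an anion. The N4-C9 bond forms and the C9-Br3 bond breaks. Two questions remain: how high the barrier is, and how long those two bonds are at the transition state. Neither can be read off a drawing.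

What could be argued from the structures alone? The forecaster reasoned that a neutral molecule gives an ion pair here. It thought that charge separating in the gas phase would make the barrier harder to clear. It argued that the tether would hold the nitrogen close to C9. It judged the nitrogen fairly electron-rich. It expected bromide to be a good leaving group. It concluded that these features should lower the barrier against that cost. It pictured the transition state with bromide well toward ionic character. It expected C9-Br3 to be strongly stretched in that structure. It expected N4-C9 to be fairly advanced there too.

OrbMol v2 (a neural network potential) provided both energies and geometries. Throughout, the scale is gas-phase electronic energy, from the path's first minimum. How high does the barrier lie? The calculation shows a 29.3 kcal/mol barrier. The blind forecast of 23.0 kcal/mol for the barrier lies 6.3 kcal/mol under the calculated value. The step as a whole carries a 3.8 kcal/mol reaction energy between the two end minima, the products staying together as an ion pair. The barrier is that of one starting conformer.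

How far have the two bonds changed at the transition state? The bond orders are Wiberg's, from GFN2-xTB. The optimised structure has an N4-C9 bond order of 0.37 in the transition state, beside a C9-Br3 bond order of 0.50. What length goes with the forming bond? The same structure shows N4-C9 measuring 1.98 Å at the transition state. The guess of 2.05 Å for N4-C9 is 0.07 Å longer than the calculated value. Next comes an N4-C9 distance of 1.53 Å at the path's end. And the bond that breaks? The computation returns C9-Br3 measuring 1.95 Å in the path's first minimum and a C9-Br3 distance of 2.56 Å at the transition state. The forecast of 2.55 Å for C9-Br3 is 0.01 Å shorter than the calculated value. The potential mimics ωB97M-V with def2-TZVPD. The reaction energy is uphill only because nothing solvates the ions in the gas phase: in a polar solvent such a ring closure runs downhill, to the ammonium salt.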